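In `C[Si](C)(C)OC[C:7]#[CH:4].C[S:5][OH:8]>>C[Si](C)(C)OC[C:7](=[CH2:4])[S@@:5](C)=[O:8]`, the groups at the reacting atoms can be read from the drawing. The alkyne `[CH:4]#[C:7]CO[Si](C)(C)C` is terminal: C4 bears one hydrogen, and C7 bears a methylene group whose oxygen is capped by a trimethylsilyl group. The sulfenic acid `C[S:5][OH:8]` has a methyl group on S5, and S5 is singly bonded to O8, which bears H8. The step drawn here, read from left to right, is a syn addition of a sulfenic acid to an alkyne over five centres, giving the vinyl sulfoxide. Across the step, O8-H8 breaks, C4-H8 forms and C7-S5 forms, while C4-C7, a triple bond in the alkyne, becomes a double bond. In the product `[CH2:4]=[C:7](CO[Si](C)(C)C)[S@@:5](C)=[O:8]`, C4 is a methylene end that bears the former H8 beside its original hydrogen, and C7 now bears S5 beside its methylene group. S5 holds its methyl group, C7 and O8, with O8 now drawn doubly bonded to it and without a hydrogen. S5 is drawn as a stereocentre of one configuration. The geometries come from B3LYP-D3(BJ)/def2-SVP; the barriers, electronic energies in the gas phase, count from the separated molecules. From B3LYP-D3(BJ)/def2-SVP to B3LYP-D3(BJ)/def2-TZVP this step's barrier goes from 5.7 kcal/mol to 7.1 kcal/mol: by +1.4 kcal/mol. The median move among 338 steps of its class computed alike is +1.7 kcal/mol; eight of ten are found in the span from +1.2 kcal/mol to +2.8 kcal/mol: this step lies inside that span. The B3LYP-D3(BJ)/def2-TZVP barrier of a next step computed alike is estimated from its B3LYP-D3(BJ)/def2-SVP barrier by adding the class's median, and 1.1 kcal/mol is the allowance: of the steps counted, eight of ten or more bear that out. With nothing added this step's barriers at B3LYP-D3(BJ)/def2-SVP and at B3LYP-D3(BJ)/def2-TZVP lie 1.4 kcal/mol apart; the median puts the sum at 7.4 kcal/mol, a distance of 0.3 kcal/mol: within the allowance. This step is one of the 338 steps counted.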